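`C/[N+:5]([O-:8])=[CH:1]/C#N.C[C:6](C)=[N:9]C1CC1`

The ring in which the bonds change has five atoms, C1, N5, O8, N9 and C6, and the reaction as drawn shows where each of them starts: `C/[N+:5]([O-:8])=[CH:1]/C#N.C[C:6](C)=[N:9]C1CC1>>C[N:5]1[O:8][N:9](C2CC2)[C:6](C)(C)[C@@H:1]1C#N`.

Two bonds form, C1-C6 and O8-N9, and they close the ring. C1-N5 drops to a single bond, and C6-N9 drops to a single bond. The methyl group stays on N5, the cyano group on C1, two methyl groups on C6 and the cyclopropyl group on N9. The saddle point between the two ends is the exo one. As drawn, from left to right, this step is a 1,3-dipolar cycloaddition of a nitrone to an imine. This way round is one of two ways in which these two partners could add; calculation alone does not settle which way such partners take in an experiment.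

How high is that saddle point above its starting materials, and is there one answer or several? The setting, unless another is named: electronic energy, ωB97M-V/def2-TZVP//B3LYP-D3(BJ)/def2-SVP, the gas phase, with a barrier measured from the separated molecules. The saddle point carries a barrier of 28.3 kcal/mol above the separated molecules, in electronic energy at ωB97M-V/def2-TZVP//B3LYP-D3(BJ)/def2-SVP in the gas phase.

What does the motion of the atoms add to that bare electronic energy? Zero-point energy is the energy of vibration that a molecule keeps even in its lowest vibrational state. With that term included, the saddle point carries a barrier of 29.6 kcal/mol above the separated molecules, in electronic energy with zero-point energy at ωB97M-V/def2-TZVP//B3LYP-D3(BJ)/def2-SVP in the gas phase. Going on to enthalpy, the same saddle point carries a barrier of 28.8 kcal/mol above the separated molecules, in enthalpy at ωB97M-V/def2-TZVP//B3LYP-D3(BJ)/def2-SVP in the gas phase.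

And when free energy replaces enthalpy? The harmonic treatment gives a barrier of 43.7 kcal/mol above the separated molecules, in free energy (harmonic, 1 atm) at ωB97M-V/def2-TZVP//B3LYP-D3(BJ)/def2-SVP in the gas phase. The barrier, counted from the separated molecules, rises by 15.4 kcal/mol when free energy (harmonic, 1 atm) takes the place of electronic energy at B3LYP-D3(BJ)/def2-SVP in the gas phase.

Two choices remain inside free energy: the low modes and the standard state. Taking the low modes after Grimme gives a barrier of 44.0 kcal/mol above the separated molecules, in free energy (low modes after Grimme, 1 atm) at ωB97M-V/def2-TZVP//B3LYP-D3(BJ)/def2-SVP in the gas phase. The harmonic treatment at the other standard state gives a barrier of 41.8 kcal/mol above the separated molecules, in free energy (harmonic, 1 M) at ωB97M-V/def2-TZVP//B3LYP-D3(BJ)/def2-SVP in the gas phase. Both choices applied give a barrier of 42.1 kcal/mol above the separated molecules, in free energy (low modes after Grimme, 1 M) at ωB97M-V/def2-TZVP//B3LYP-D3(BJ)/def2-SVP in the gas phase.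

From where is each of these barriers counted? Up to here the zero has been the separated molecules. The two partners also form a complex, a minimum of its own, and a count can begin there. From that complex, the calculation reaches a barrier of 35.5 kcal/mol above the complex of the two partners, in electronic energy at ωB97M-V/def2-TZVP//B3LYP-D3(BJ)/def2-SVP in the gas phase. In free energy, the same start gives a barrier of 38.3 kcal/mol above the complex of the two partners, in free energy (low modes after Grimme, 1 M) at ωB97M-V/def2-TZVP//B3LYP-D3(BJ)/def2-SVP in the gas phase.

How far apart do the two zeros lie? Counted from the complex of the two partners the barrier in electronic energy at B3LYP-D3(BJ)/def2-SVP in the gas phase is 9.9 kcal/mol higher than counted from the separated molecules. The depth of the complex is no sharp number here: in a double-zeta basis close partners borrow each other's basis functions, and that lowers both the complex and the transition state by a few kcal/mol against the separated molecules.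

Where does the step lead once the ring has closed? The path shows a reaction energy that comes to 18.6 kcal/mol between the minima at the two ends of the path, in electronic energy at B3LYP-D3(BJ)/def2-SVP in the gas phase. The path also shows a reaction energy that comes to 8.3 kcal/mol between the minima at the two ends of the path, in electronic energy at ωB97M-V/def2-TZVP//B3LYP-D3(BJ)/def2-SVP in the gas phase.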